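Study notes on one step, beginning with the groups at the reacting atoms as drawn. The pyrone `COC(=O)[c:9]1c(=O)o[cH:4][cH:1][cH:7]1` is a six-membered lactone ring: C9 carries the methyl ester group and sits next to the ring carbonyl, C4 is the ring carbon bonded to the ring oxygen, and C1 and C7 lie between those two ends, with one hydrogen each. The partner `c1coc([CH:3]=[CH2:6])c1` is a furan with a vinyl group on a ring carbon beside the furan oxygen: C3 is the vinyl carbon bonded to the furan ring, and C6 is the methylene end. The product is `COC(=O)[C@@:9]12C(=O)O[C@@H:4]([CH:1]=[CH:7]1)[C@H:3](c1ccco1)[CH2:6]2`.

As drawn, from left to right, this step is a Diels-Alder reaction of a 2-pyrone with an alkene.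

On the product side two bonds are new, C9-C6 and C4-C3. The methylene end C6 bonds to the ester-bearing C9, and the furan-bearing C3 bonds to the oxygen-bearing C4. In the pyrone as drawn, C9-C7 and C1-C4 are double bonds; each drops to a single bond, while C7-C1 rises to a double bond. C6-C3, the vinyl double bond, drops to a single bond. The two new bonds close a six-membered carbocycle, and C9 and C4 become the bridgeheads of a bicyclic lactone. C9 ends up as a quaternary carbon bearing the ester group. The product is drawn with stereocentres at C9, C4 and C3.

The class is one in which two molecules become one; the two reaction energies told here are taken between the separate, relaxed molecules of the two sides, as the product side's energy less the reactant side's; everything here is at B3LYP-D3(BJ)/def2-SVP in the gas phase, the geometries and harmonic frequencies too. The electronic reaction energy of this step, -21.6 kcal/mol, becomes -17.4 kcal/mol with zero-point energy: the correction amounts to +4.2 kcal/mol. The correction is a change in zero-point energy, the energy that every vibration keeps even at absolute zero: two molecules end as one, so free motion has turned into further vibrations, and the product side holds more zero-point energy. Leaving the class aside and counting all 22,029 computed steps in which two molecules become one, none larger than 28 non-hydrogen atoms, the median correction is +4.5 kcal/mol, four in five from +3.4 kcal/mol to +5.6 kcal/mol; without a class to go by, the estimate is the electronic reaction energy plus 4.5 kcal/mol, give or take 1.1 kcal/mol. That margin comes from the classes counted, most of them cycloadditions, and holds less often outside them. For the 317 steps counted in this class alone the correction has a median of +4.5 kcal/mol and spans +4.1 kcal/mol to +4.9 kcal/mol in four cases of five; the step told here stands inside that range. The class's rule gives a further step's reaction energy with zero-point energy as its electronic reaction energy plus 4.5 kcal/mol, give or take 0.4 kcal/mol, as far as that range reaches from the median; what the margin covers is the correction's spread, not the error of a reaction energy. On this step, by the count of molecules alone, -21.6 kcal/mol plus 4.5 kcal/mol gives -17.1 kcal/mol, 0.3 kcal/mol from the computed -17.4 kcal/mol: inside the count's margin of 1.1 kcal/mol. By the class's rule the estimate is -21.6 kcal/mol plus 4.5 kcal/mol, or -17.1 kcal/mol: a gap of 0.3 kcal/mol to the computed -17.4 kcal/mol, inside that rule's margin of 0.4 kcal/mol; of the two rules neither lands nearer. With the geometries unchanged, a better level, ωB97M-V/def2-TZVP, gives this step an electronic reaction energy of -28.9 kcal/mol.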